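Exam question: trace the step `C[C:3](C)=[S+:6][O-:9].C1COC([C:1]#[CH:2])O1>>C[C:3]1(C)[S:6][O:9][C:1](C2OCCO2)=[CH:2]1` along its path, from the reactant end to the product end.

In the first molecule, C3 carries two methyl groups and is double-bonded to S6, and S6 is bonded to O9. S6 bears a formal positive charge and O9 a formal negative charge, and the three atoms C3, S6 and O9 make up a chain. In the second molecule, C1 and C2 are joined by a triple bond. C2 carries one hydrogen atom. C1 carries a carbon atom of a five-membered ring, and that carbon stands between the two oxygen atoms of the ring. As drawn, this ring takes no part in the bond changes. On the right of the arrow, C3, S6, O9, C1 and C2 make up a new ring of five atoms, with the two methyl groups on C3 and the ring with two oxygen atoms on C1.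

As drawn, from left to right, this step is a 1,3-dipolar cycloaddition of a sulfine (a thiocarbonyl oxide) to an alkyne.

Two bonds form: C3-C2, which joins the carbon bearing the hydrogen atom to the carbon bearing the methyl groups, and O9-C1, which joins the oxygen to the carbon bearing the ring. C3-S6 drops to a single bond. C1 and C2 stand joined by a double bond in the drawn product, and the formal charges on S6 and O9 are gone. What the structures leave open is the position of the transition state on the path and the height of the barrier.

Unless something else is named, an energy here is an electronic energy at B3LYP-D3(BJ)/def2-SVP in the gas phase, and a barrier is counted from the complex of the two partners. Charges are IAO charges and bond orders are Wiberg bond orders in the IAO basis.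

The atoms to look at are C3 and C2 on one side of the new ring, O9 and C1 on the other. At 1% of the stretch of the path in which the bonds change the electronic energy at B3LYP-D3(BJ)/def2-SVP in the gas phase is 12.8 kcal/mol above the complex of the two partners, with C3-C2 at 2.64 Å (bond order 0.05), O9-C1 at 2.53 Å (0.06).

Where does the transition state lie? The transition state lies at 37% of the stretch of the path in which the bonds change. Judged by how far the bond changes have come at the transition state, 30% on average (under 40% early, over 60% late), the transition state is early; the per cent of the stretch says where it lies on the way, which is another measure.

How high is that point? The climb comes out as a barrier of 22.0 kcal/mol in electronic energy above the complex of the two partners at B3LYP-D3(BJ)/def2-SVP in the gas phase. Beside it stands a barrier of 27.9 kcal/mol in electronic energy above the complex of the two partners at ωB97M-V/def2-TZVP//B3LYP-D3(BJ)/def2-SVP in the gas phase.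

The path has a single stage.

Then the same two bonds, C3-C2 and O9-C1, on the product side of the transition state. At 76% of the stretch of the path in which the bonds change the electronic energy at B3LYP-D3(BJ)/def2-SVP in the gas phase is 7.8 kcal/mol below the complex of the two partners, with C3-C2 at 1.76 Å (bond order 0.87), O9-C1 at 1.73 Å (0.78).

At 76% of that stretch the path is not yet at its end: the energy there lies 45.8 kcal/mol above the minimum at the product end of the path. For the step there is a reaction energy of -53.6 kcal/mol in electronic energy between the minima at the two ends of the path at B3LYP-D3(BJ)/def2-SVP in the gas phase. A basis as small as def2-SVP describes oxidised sulfur poorly. With the geometries unchanged, a better level, ωB97M-V/def2-TZVP, gives this step a reaction energy of -45.7 kcal/mol.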